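`C/[CH:1]=[S+:7]/[O-:3].CC(=O)[C:6]#[CH:8]`

The bonds to make are C1-C6 and O3-C8, in `C/[CH:1]=[S+:7]/[O-:3].CC(=O)[C:6]#[CH:8]>>CC(=O)[C:6]1=[CH:8][O:3][S:7][C@H:1]1C`. The step drawn here, read from left to right, is a 1,3-dipolar cycloaddition of a sulfine (a thiocarbonyl oxide) to an alkyne. This sulfine has two forms, and this step starts from the one with the larger group on carbon across from the oxygen; its barrier and reaction energy count from that form alone. The sulfine `C/[CH:1]=[S+:7]/[O-:3]` has C1 carrying a methyl group and a hydrogen, double-bonded to S7; S7 bears the formal plus charge, and O3, singly bonded to S7, bears the formal minus charge. The other molecule, `[CH:8]#[C:6]C(C)=O`, is a terminal alkyne: C8 carries a hydrogen and C6 carries an acetyl group. C1-S7 drops to a single bond and C6-C8 drops to a double bond. In the product `CC(=O)[C:6]1=[CH:8][O:3][S:7][C@H:1]1C` the formal charges are gone, and a five-membered ring runs C1, C6, C8, O3, S7. C1 is a stereocentre there, carrying a methyl group, a hydrogen, S7 and C6. Barriers are heights above the separated molecules; the geometries are those optimised in the gas phase, and a solvent model enters by single-point energies on them; the level is B3LYP-D3(BJ)/def2-SVP throughout, and the kind of energy is electronic. In the gas phase this step's barrier is 4.5 kcal/mol; in a conductor-like polarizable continuum model of acetonitrile it is 8.0 kcal/mol: the change of medium shifts the barrier by +3.5 kcal/mol. Taking the 695 counted steps of the class together, this change of medium moves the barrier by +3.1 kcal/mol in the median; +1.5 kcal/mol to +4.2 kcal/mol covers eight of ten steps; this step is one of the counted; it lies within that span. If a further step of this class is in question, to get the barrier in the conductor-like model of acetonitrile, add 3.1 kcal/mol to the one in the gas phase, plus or minus 1.6 kcal/mol, the farthest that the span runs from its median; no error of a continuum model is in that margin, only the spread of the shift; with 1.6 kcal/mol of margin on 3.1 kcal/mol, eight cases of ten share the sign of the shift, while its size runs from +1.5 kcal/mol to +4.2 kcal/mol. Worked through for this step, 4.5 kcal/mol plus 3.1 kcal/mol equals 7.6 kcal/mol; the barrier computed in the conductor-like model of acetonitrile is 8.0 kcal/mol; the two lie 0.4 kcal/mol apart, inside the margin; the barrier in the gas phase, left as it is, lies 3.5 kcal/mol from the value computed in the conductor-like model of acetonitrile. Oxidised sulfur needs a larger basis than def2-SVP. B3LYP-D3(BJ)/def2-SVP puts this step's gas-phase barrier too low: on the same geometries ωB97M-V/def2-TZVP gives 15.7 kcal/mol.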